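Which groups sit on the reacting atoms of `[CH:8]#[N+:7][NH-:9].C=CC[CH:1]=[CH2:4]>>C=CC[C@@H:1]1[CH:8]=[N:7][NH:9][CH2:4]1`? C8 carries one hydrogen, as does N9, and N7 between them has no substituent. C4 is a terminal methylene, and C1 carries one hydrogen and an allyl group.

The step drawn here, read from left to right, is a 1,3-dipolar cycloaddition of a nitrile imine to an alkene.

What stands on each side? On the left are the nitrile imine `[CH:8]#[N+:7][NH-:9]`, with a formal plus charge on N7 and a formal minus charge on N9, and the diene `C=CC[CH:1]=[CH2:4]`, whose alkene unit from C1 to C4 is the one that reacts. On the right is one neutral molecule, `C=CC[C@@H:1]1[CH:8]=[N:7][NH:9][CH2:4]1`, with a five-membered ring of C8, N7, N9, C4 and C1.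

Which bonds are new, and which are gone? C8-C1 and N9-C4 form. No bond breaks outright as drawn: C8-N7, triple on the left, is double on the right, and C1-C4 drops to a single bond.

What does C1 become? It is a stereocentre of the ring, drawn as one enantiomer, and it bears the allyl group.

The comparison is of electronic energies in the gas phase; only the level of the energy changes: the geometries are those of B3LYP-D3(BJ)/def2-SVP; reaction energies are differences between the separate, relaxed molecules of the two sides.

At M06-2X/def2-TZVP this step's reaction energy is -65.2 kcal/mol; at ωB97M-V/def2-TZVP it is -67.8 kcal/mol; the shift is -2.6 kcal/mol.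

Among the 323 steps counted for this class, the shift has its median at -3.4 kcal/mol; -4.1 kcal/mol to -2.9 kcal/mol holds eight of ten; this step, one of those counted, lies over that span.

For a further step in this class, take 3.4 kcal/mol off the value at M06-2X/def2-TZVP, and the result estimates its reaction energy at ωB97M-V/def2-TZVP, with a margin of 0.7 kcal/mol, as far as that span reaches from the median; what the margin covers is the shift's spread among the counted steps, not the error of either level.

For this step the rule yields -65.2 kcal/mol less 3.4 kcal/mol, that is -68.6 kcal/mol; the value computed at ωB97M-V/def2-TZVP is -67.8 kcal/mol; the difference, 0.8 kcal/mol, is outside the margin.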